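How high is the barrier of the step below, how long are its two forming bonds at the transition state, and where on the path does that transition state stand, when a forecast from the structures alone is set against the calculation?

The forecaster could see the structures, the bonds that change, the level, the medium and what was asked; it could see no number of the calculation. The step is `CO/[CH:8]=[CH:9]/[CH:1]=[O:5].C/[CH:4]=[CH:7]\C>>CO[C@@H:8]1[CH:9]=[CH:1][O:5][C@@H:7](C)[C@H:4]1C`. The step drawn here, read from left to right, is a hetero-Diels-Alder reaction of a heterodiene with an alkene. Partner A is `CO/[CH:8]=[CH:9]/[CH:1]=[O:5]`, which bears C1, O5, C8 and C9, and partner B is `C/[CH:4]=[CH:7]\C`, which bears C4 and C7.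

The drawing can be read directly. C8 carries the methoxy group and is joined through C9 to C1, and C1 carries O5 as a carbonyl group. C4 and C7 share a double bond, and each bears a methyl group. C8-C4 forms and O5-C7 forms, and these two new bonds close a six-membered ring of O5, C1, C9, C8, C4 and C7. C9-C1 rises to a double bond. C8-C9, C1-O5 and C4-C7 each drop to a single bond. In the product the methoxy group stays on C8, the methyl groups stay on C4 and C7, and O5 is the ring oxygen between C1 and C7.

The forecaster reasoned that a heterodiene of this type would prefer an electron-rich partner, and it judged a simple dialkyl alkene to be only modestly rich. It reasoned that the methoxy group on C8 would donate electron density into the heterodiene and would blunt the electrophilic character of C8. The forecaster concluded that this would push the barrier up. It expected the methyl groups on C4 and C7 to help only a little by raising the donor ability of the alkene. For the geometry, the forecaster argued that charge transfer from the alkene would begin at the carbon-carbon bond, and it reasoned that oxygen would be the poorer acceptor terminus at this stage. It expected C8-C4 to be the shorter forming bond at the transition state, with O5-C7 noticeably longer. The forecaster concluded that the transition state would stand around the middle of the path.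

The calculation takes these points one at a time, beginning with the geometry. At the transition state the reacting atoms form a ring of six atoms, on the exo path. The optimised saddle point has C8-C4 measuring 2.06 Å at the transition state. The forecast of 2.10 Å for C8-C4 came out 0.04 Å too long, which counts as a hit. For the carbon-oxygen bond, the same structure has O5-C7 measuring 2.01 Å. The forecast of 2.48 Å for O5-C7 came out 0.47 Å too long. The product end of the path has C8-C4 measuring 1.54 Å at the product end of the path, with O5-C7 measuring 1.44 Å.

How far have the bonds come at the saddle point? By bond order is meant the Wiberg bond order in the IAO basis, by charge the IAO charge, at B3LYP-D3(BJ)/def2-SVP. The two new bonds show a bond order of 0.47 for C8-C4 at the transition state and a bond order of 0.37 for O5-C7. The three bonds drawn double on the left of the reaction show a bond order of 1.27 for C8-C9, a bond order of 1.43 for C1-O5 and a bond order of 1.37 for C4-C7. The bond between C9 and C1 shows a bond order of 1.46 for C9-C1. C8-C4 stands at 48% of its change in bond order, and O5-C7 stands at 40% of its change in bond order. The two forming bonds have made 44% of their change in bond order on average, with a synchronicity of 0.91 at the transition state. Along the path the bonds change in one stage. The blind forecast that the transition state would be central holds: the saddle point is central.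

The frontier orbitals open the question of energy. Partner B offers the HOMO of partner B at -6.6 eV at B3LYP-D3(BJ)/def2-SVP, and partner A offers the LUMO of partner A at -1.4 eV at B3LYP-D3(BJ)/def2-SVP. The gap from the HOMO of partner A to the LUMO of partner B at B3LYP-D3(BJ)/def2-SVP, 7.4 eV, is larger than the gap from the HOMO of partner B to the LUMO of partner A at B3LYP-D3(BJ)/def2-SVP, 5.2 eV.

For the energies that remain, unless something else is named, an energy here is a free energy (harmonic, 1 M) at M06-2X/def2-TZVP on geometries from B3LYP-D3(BJ)/def2-SVP in the gas phase and a barrier is counted from the complex of the two partners. The cost of reaching the saddle-point shapes comes first. The electronic distortion energy of partner B at B3LYP-D3(BJ)/def2-SVP in the gas phase, 15.1 kcal/mol, is smaller than that of partner A, 20.3 kcal/mol. Between the two ends of the path lies a -13.3 kcal/mol reaction energy between the minima at the two ends of the path, in free energy (harmonic, 1 M) at M06-2X/def2-TZVP//B3LYP-D3(BJ)/def2-SVP in the gas phase.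

The barrier itself closes the answer. Level after level on the same structures (the saddle point and the minima on both sides, from B3LYP-D3(BJ)/def2-SVP), the barrier in free energy (harmonic, 1 M) above the complex of the two partners in the gas phase reads 31.8 kcal/mol at B3LYP-D3(BJ)/def2-SVP, 30.8 kcal/mol at PBE0-D3(BJ)/def2-TZVP, 35.1 kcal/mol at ωB97M-V/def2-TZVP, 36.1 kcal/mol at ωB97X-D/6-311+G(d,p) and 34.2 kcal/mol at M06-2X/def2-TZVP. The blind forecast of 32.0 kcal/mol for the barrier in free energy (harmonic, 1 M) above the complex of the two partners at M06-2X/def2-TZVP//B3LYP-D3(BJ)/def2-SVP in the gas phase came out 2.2 kcal/mol too low.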